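`COC[C@@H:6](C)[CH2:7][O:4][CH:2]=[O:9]>>COC[C:6](C)=[CH2:7].[O:4]=[CH:2][OH:9]`

`CC(C)[C@@H:6](C)[CH2:7][O:4][CH:2]=[O:9]>>CC(C)[C:6](C)=[CH2:7].[O:4]=[CH:2][OH:9]`

As drawn, from left to right, either reaction is an ester pyrolysis (syn elimination of an acid from a carboxylic or carbonic ester).

The single change between the two structures is the group on C6, itself a reacting atom: a methoxymethyl group in the methoxymethyl member, an isopropyl group in the isopropyl member. Each reactant is a formate ester. C7 is a methylene carbon joined to the ester oxygen O4, O4 is joined to the formyl carbon C2, and C2 carries the carbonyl oxygen O9. C6, next to C7, carries H6, a methyl group and the varied group. The bond changes are the same in both members. H6-O9 forms, H6-C6 breaks and C7-O4 breaks. C6-C7 rises to a double bond, O4-C2 rises to a double bond, and C2-O9 drops to a single bond. The products are formic acid, built from O4, C2, O9 and H6, and an alkene with C7 as its terminal methylene and the varied group on C6.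

The zero of both barriers is the reactant at its lowest located minimum; the geometries come from the gas phase for both media; the barriers are given in electronic energy, all of them at B3LYP-D3(BJ)/def2-SVP; a gap is called only where it is larger than 1.0 kcal/mol.

In the gas phase the barrier is 50.4 kcal/mol for the methoxymethyl member and 49.1 kcal/mol for the isopropyl member; the isopropyl member's is the lower by 1.3 kcal/mol.

The methoxymethyl member's barrier stands at 49.5 kcal/mol and the isopropyl member's at 48.6 kcal/mol in a conductor-like polarizable continuum model of toluene; the gap, 0.9 kcal/mol, is too close to call.

From the gas phase to the conductor-like model of toluene the methoxymethyl member's barrier moves by -0.9 kcal/mol and the isopropyl member's by -0.5 kcal/mol; the gap between the two, counted as the isopropyl member's barrier less the methoxymethyl member's, changes from -1.3 kcal/mol to -0.9 kcal/mol, by 0.4 kcal/mol.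

Across 157 counted pairs of 169 reactions in this class, a barrier's move has a median size of 0.4 kcal/mol, a gap's move one of 0.4 kcal/mol, and eight of ten gaps move by no more than 0.8 kcal/mol; where the gap is called in the gas phase, in 105 pairs, the order holds in the conductor-like model of toluene in 100, turns in none and is too close to call in 5; the count takes in this pair too.

Where a further pair of the class comes in, what the gap is in the gas phase serves as the estimate in the conductor-like model of toluene, and eight of ten stay within 0.8 kcal/mol of that; the barriers themselves move no further in this class: 0.4 kcal/mol in the median against 0.4 kcal/mol; the 0.8 kcal/mol comes from the spread of the gaps' moves and says nothing of the error of the continuum model.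

This pair's own move of the gap, 0.4 kcal/mol, lies within the 0.8 kcal/mol that covers eight cases of ten; the order of the two is called in the gas phase and too close to call in the conductor-like model of toluene.

How often such an estimate holds was counted on some computed cases of the class; for further cases it may hold less often.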